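I read the groups off the drawing before anything else: `C/[N+:4]([CH2-:3])=[CH:8]\[C:5](C)=O.C[C:6]#[CH:2]>>C[N:4]1[CH2:3][C:6](C)=[CH:2][C@@H:8]1[C:5](C)=O`. C8 carries an acetyl group, with C5 as its carbonyl carbon. C3 is a bare methylene end. N4 stands between them, with a methyl group and the positive charge. On the alkyne, C6 bears a methyl group and C2 bears a hydrogen. I commit to the bonds: C8-C2 forms and C3-C6 forms. C2-C6 ends as a double bond, and N4-C8 drops to a single bond. The product ring has five atoms.

As drawn, from left to right, this step is a 1,3-dipolar cycloaddition of an azomethine ylide to an alkyne.

How high is the barrier? The forecaster reasoned that the acetyl group would pull electron density off C8. It reasoned that this would make the dipole less reactive. The forecaster expected the acetyl group and the methyl group on C6 each to add to the barrier. The forecaster expected the step to release energy because a high-energy dipole would be consumed. It reasoned that two new sigma bonds would replace the alkyne's pi bond and the ylide's delocalization. It reasoned that the conjugation lost at the acetyl group would trim the gain.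

Now I need an energy. What follows is electronic energy at ωB97M-V/def2-TZVP on geometries from B3LYP-D3(BJ)/def2-SVP in the gas phase wherever nothing else is named, with each barrier counted from the separated molecules. The calculation finds a 7.0 kcal/mol barrier in electronic energy above the separated molecules at ωB97M-V/def2-TZVP//B3LYP-D3(BJ)/def2-SVP in the gas phase. The blind forecast of 14.0 kcal/mol for the barrier in electronic energy above the separated molecules at ωB97M-V/def2-TZVP//B3LYP-D3(BJ)/def2-SVP in the gas phase was 7.0 kcal/mol too high.

I go through the kinds of energy one at a time. Next I get an 8.1 kcal/mol barrier in electronic energy with zero-point energy above the separated molecules at ωB97M-V/def2-TZVP//B3LYP-D3(BJ)/def2-SVP in the gas phase. The enthalpy of activation is the heat content of the saddle point minus that of the starting molecules, with vibrational and thermal energy counted in. I write down a 7.7 kcal/mol barrier in enthalpy above the separated molecules at ωB97M-V/def2-TZVP//B3LYP-D3(BJ)/def2-SVP in the gas phase. The climb comes out as an 18.8 kcal/mol barrier in free energy (harmonic, 1 atm) above the separated molecules at ωB97M-V/def2-TZVP//B3LYP-D3(BJ)/def2-SVP in the gas phase. I turn to the low modes. That treatment gives a 19.4 kcal/mol barrier in free energy (low modes after Grimme, 1 atm) above the separated molecules at ωB97M-V/def2-TZVP//B3LYP-D3(BJ)/def2-SVP in the gas phase. The standard state comes last. I note a 16.9 kcal/mol barrier in free energy (harmonic, 1 M) above the separated molecules at ωB97M-V/def2-TZVP//B3LYP-D3(BJ)/def2-SVP in the gas phase. Beside it stands a 17.5 kcal/mol barrier in free energy (low modes after Grimme, 1 M) above the separated molecules at ωB97M-V/def2-TZVP//B3LYP-D3(BJ)/def2-SVP in the gas phase.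

Now the zero of the count. I move the zero. That move gives an 11.6 kcal/mol barrier in electronic energy above the complex of the two partners at ωB97M-V/def2-TZVP//B3LYP-D3(BJ)/def2-SVP in the gas phase. The same zero carries a 13.7 kcal/mol barrier in free energy (low modes after Grimme, 1 atm) above the complex of the two partners at ωB97M-V/def2-TZVP//B3LYP-D3(BJ)/def2-SVP in the gas phase. How far apart do the two zeros lie? Counted from the complex of the two partners the barrier in electronic energy at B3LYP-D3(BJ)/def2-SVP in the gas phase is 6.7 kcal/mol higher than counted from the separated molecules. Keep basis-set superposition in mind: with a double-zeta basis, partners that sit close use each other's basis functions, so the complex and the saddle point both come out a few kcal/mol too low relative to the separated molecules.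

Where does the step lead? The two sides differ by a reaction energy in electronic energy between the separate, relaxed molecules of the two sides at ωB97M-V/def2-TZVP//B3LYP-D3(BJ)/def2-SVP in the gas phase that comes to -74.3 kcal/mol. The blind forecast of -55.0 kcal/mol for the reaction energy in electronic energy between the separate, relaxed molecules of the two sides at ωB97M-V/def2-TZVP//B3LYP-D3(BJ)/def2-SVP in the gas phase was 19.3 kcal/mol too high. The path has a reaction energy in electronic energy between the minima at the two ends of the path at ωB97M-V/def2-TZVP//B3LYP-D3(BJ)/def2-SVP in the gas phase that comes to -61.3 kcal/mol. Its ends also show a reaction energy in electronic energy between the minima at the two ends of the path at B3LYP-D3(BJ)/def2-SVP in the gas phase that comes to -54.0 kcal/mol.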